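Bonds to make and break, with labels from `Fc1cc(F)cc([C:3](=[O:6])[N-:5][N+:2]#[C:8]c2ccccc2)c1>>Fc1cc(F)cc(-[c:3]2[o:6][c:8](-c3ccccc3)[n:2][n:5]2)c1`: C8-O6 has to be made, and no bond has to be broken.

As drawn, from left to right, this step is a ring closure of an N-acyl nitrile imine to a 1,3,4-oxadiazole.

The left side is a neutral molecule drawn with separated formal charges: a negative charge on N5 and a positive charge on N2. Its backbone is an open chain that runs from C3 through N5 and N2 to C8. C3 is a carbonyl carbon, double-bonded to O6, and it carries a phenyl ring with fluorine at both meta positions. N5 has two neighbours, C3 and N2, and bears no hydrogen. N2 is joined to C8 by a triple bond. C8 carries a plain phenyl ring, which gives it two neighbours on this side.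

The right side is a neutral five-membered ring of one oxygen, two nitrogens and two carbons, with no formal charges anywhere in the molecule. Round the ring from C3, the atoms are O6, C8, N2 and N5, and N5 is bonded back to C3. Written with localised bonds, the ring holds two double bonds. N5-C3 rises to a double bond. C3-O6 drops to a single bond, and the carbonyl group is gone. C8-N2, a triple bond on the left, is a double bond on the right. O6 ends up with two carbon neighbours, C3 and C8.

By reaction energy is meant the difference between the reactant and the product, each at its lowest located minimum; electronic energies in the gas phase are used throughout; one set of geometries, optimised at B3LYP-D3(BJ)/def2-SVP, serves both levels.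

At B3LYP-D3(BJ)/def2-SVP this step's reaction energy is -31.2 kcal/mol; at B3LYP-D3(BJ)/def2-TZVP it is -30.2 kcal/mol; the shift is +1.0 kcal/mol.

Over 134 counted steps of this class, the median shift is +0.9 kcal/mol and eight of ten fall between +0.1 kcal/mol and +1.4 kcal/mol; this step is among those counted and lies inside that span.

Given a further step of the class, add 0.9 kcal/mol to the value at B3LYP-D3(BJ)/def2-SVP, and the result estimates that step's reaction energy at B3LYP-D3(BJ)/def2-TZVP, give or take 0.8 kcal/mol, as far as that span reaches from the median; the margin is on the shift between the two levels alone, not on how accurate either level is.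

Applied to this step, the rule turns -31.2 kcal/mol into -30.3 kcal/mol (plus 0.9 kcal/mol); at B3LYP-D3(BJ)/def2-TZVP the calculation gives -30.2 kcal/mol; the two values lie 0.1 kcal/mol apart, inside the margin. On the same geometries the more reliable ωB97M-V/def2-TZVP gives this step a reaction energy of -39.6 kcal/mol.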